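`C[C:8]1=[CH:4][CH2:3][N:6]=[N:5][C@H:1]1C`

Two bonds have to break, C3-N6 and C1-N5, and both atom pairs carry their labels in `C[C:8]1=[CH:4][CH2:3][N:6]=[N:5][C@H:1]1C>>C/[C:8]([CH:4]=[CH2:3])=[CH:1]/C.[N:6]#[N:5]`. The step drawn here, read from left to right, is a retro-Diels-Alder loss of dinitrogen from a 3,6-dihydropyridazine to a diene. The reactant `C[C:8]1=[CH:4][CH2:3][N:6]=[N:5][C@H:1]1C` is a six-membered ring with two neighbouring nitrogens joined by a double bond and with one carbon-carbon double bond. In that ring, N5 is bonded to C1 and N6 to C3. The product side holds two molecules, the open-chain diene `[CH2:3]=[CH:4]/[C:8](C)=[CH:1]\C` and dinitrogen `[N:6]#[N:5]`. N5-N6 rises to a triple bond. C3-C4 rises to a double bond, C8-C1 rises to a double bond, and C4-C8 drops to a single bond. C3 is a methylene carbon in the ring and the methylene end of the diene. C4 carries one hydrogen and C8 a methyl group. C1 carries one hydrogen and a methyl group, and it is a stereocentre in the reactant. All energies are electronic energies in the gas phase; by reaction energy is meant the difference between the separate, relaxed molecules of the two sides; the geometries come from B3LYP-D3(BJ)/def2-SVP and stay the same at both levels. For this step the calculation gives a reaction energy of -36.6 kcal/mol at M06-2X/def2-TZVP and of -35.5 kcal/mol at ωB97M-V/def2-TZVP; the shift is +1.1 kcal/mol. Within the class, over 345 counted steps, the same change of level shifts the reaction energy by +1.1 kcal/mol in the median, by +0.6 kcal/mol to +1.8 kcal/mol in eight of ten; among those counted, this step lies inside that span. On a further step of the class, add 1.1 kcal/mol to the value at M06-2X/def2-TZVP, and the result estimates that step's reaction energy at ωB97M-V/def2-TZVP, with a margin of 0.7 kcal/mol, as far as that span reaches from the median; the margin is on the shift between the two levels alone, not on how accurate either level is. Worked on this step, -36.6 kcal/mol plus 1.1 kcal/mol makes -35.5 kcal/mol: the value at ωB97M-V/def2-TZVP, to the tenth.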